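Groups at the reacting atoms, straight off the drawing: `C[C:6]#[N+:4][CH2-:8].C[C:9]#[C:2]Cc1ccccc1>>C[C:6]1=[N:4][CH2:8][C:9](C)=[C:2]1Cc1ccccc1`. As drawn, from left to right, this step is a 1,3-dipolar cycloaddition of a nitrile ylide to an alkyne. In the ylide, three atoms react. C6 carries a methyl group and is triply bonded to N4, which bears the formal positive charge; N4 is singly bonded to C8, a methylene end with the formal negative charge. The alkyne is internal and its two ends differ: C9 carries a methyl group, while C2 carries a benzyl group, whose methylene stands between C2 and the phenyl ring. Neither alkyne carbon has a hydrogen. Two bonds form, C6-C2 and C8-C9: the ylide's methyl-bearing carbon pairs with the benzyl-bearing alkyne carbon, and its methylene end pairs with the methyl-bearing alkyne carbon. New in the product is a five-membered ring of C6, N4, C8, C9 and C2, with no formal charges left. C6 has a double bond to N4, and C2-C9 is a double bond in the ring.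
The geometries come from B3LYP-D3(BJ)/def2-SVP; the barriers, electronic energies in the gas phase, count from the separated molecules. 15.2 kcal/mol at B3LYP/def2-SVP, 5.6 kcal/mol at B3LYP-D3(BJ)/def2-SVP: this step's barrier moves by -9.6 kcal/mol between the two. Among the 143 steps of its class computed alike the median move is -6.3 kcal/mol; between -9.1 kcal/mol and -5.2 kcal/mol lie eight of ten: this step lies under the lower end of that span. For a next step of this class computed alike: add the class's median to the barrier at B3LYP/def2-SVP and allow for 2.8 kcal/mol: in eight of ten or more of these steps the sum lay that near the barrier at B3LYP-D3(BJ)/def2-SVP. Taken as it is, this step's barrier at B3LYP/def2-SVP misses the one at B3LYP-D3(BJ)/def2-SVP by 9.6 kcal/mol; adding the median gives 8.9 kcal/mol and leaves 3.3 kcal/mol: outside the allowance. This step is itself among the 143 steps counted.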